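Question: for the addition of water to the ring bond of `CC1CC1C(C)(N)N`, giving `CC(O)CCC(C)(N)N`, how high is the barrier, what does the saddle point look like, and how near did a blind forecast come?

The forecaster could see the drawn structures, the list of changing bonds, the level of theory and the medium. It could see no number of the calculation. The labelled reaction is `CC(N)(N)[CH:5]1C[CH:3]1C.[OH2:7]>>CC(N)(N)[CH2:5]C[CH:3](C)[OH:7]`. C3 and C5 are two of the three carbon atoms of the ring. C3 bears a methyl group, and C5 bears the carbon that holds a methyl group and two amino groups. Between reactants and product the ring bond C3-C5 breaks and the water bond O7-H7 breaks, while C3-O7 forms and C5-H7 forms. The four reacting atoms make a ring of four atoms at the transition state, and the product is one open-chain molecule.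

The forecaster reasoned that water should be both a poor nucleophile and a poor acid. It reasoned that a ring of four atoms would force the hydrogen into a bent arrangement. The forecaster thought that opening the three-membered ring would help, and that the barrier should therefore come out below that for an ordinary carbon-carbon bond. Even so, the forecaster expected a very high barrier, because water would have to be distorted before the new bonds could repay the cost. For the geometry, the forecaster pictured the ring bond stretched beyond a normal single bond. It expected the hydrogen to sit about equally distant from oxygen and C5. The forecaster judged that breaking and making would both be advanced, so it guessed a central transition state.

Now the geometry that the calculation gives. The saddle point shows lengths of 1.19 Å for C5-H7 and 2.57 Å for C3-O7 and 1.50 Å for O7-H7 and 2.13 Å for C3-C5 at the transition state. The hydrogen thus sits nearer to C5 than to oxygen, whereas the forecaster had expected about equal distances. To say how far each bond has changed, a definition is needed: by bond order is meant the Wiberg bond order in the IAO basis, by charge the IAO charge, at B3LYP-D3(BJ)/def2-SVP on the data set's geometries. On the bond from carbon to hydrogen and the ring bond: C5-H7 has made 70% of its change in bond order at the transition state, and C3-C5 has made 73% of its change in bond order. On the water bond and the bond from carbon to oxygen: O7-H7 has made 76% of its change in bond order, and C3-O7 has made 26% of its change in bond order. Over all four, on average the four forming and breaking bonds stand at 61% of their change in bond order. The charges at the two ends of the new carbon-oxygen contact are C3 with a charge of 0.14 e and O7 with a charge of -0.88 e.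

The question of height needs a convention: unless something else is named, an energy here is an electronic energy at B3LYP-D3/TZVP in the gas phase, and a barrier is counted from the separate reactants, each as the data set optimised it on its own. The energies are the RGD1 data set's own, at B3LYP-D3/TZVP; the set assigned the saddle point to this reaction with a trained classifier and reports no path followed from it at a DFT level; bond orders and charges are ours, at B3LYP-D3(BJ)/def2-SVP on the data set's geometries. The calculation gives a barrier in electronic energy at B3LYP-D3/TZVP in the gas phase (above the separate reactants, each as the data set optimised it on its own) that comes to 58.7 kcal/mol. For the two sides it gives a reaction energy in electronic energy at B3LYP-D3/TZVP in the gas phase (between the molecules of the two sides, each as the data set optimised it on its own) that comes to -30.5 kcal/mol. For the back reaction it gives a reverse barrier of 89.1 kcal/mol in electronic energy at B3LYP-D3/TZVP in the gas phase (above the product as the data set optimised it on its own).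

The verdicts, item by item. On the height: the blind forecast of 58.0 kcal/mol for the barrier in electronic energy at B3LYP-D3/TZVP in the gas phase (above the separate reactants, each as the data set optimised it on its own) came out 0.7 kcal/mol too low, which counts as a hit. On the ring bond: the blind forecast of 2.05 Å for C3-C5 at the transition state came out 0.08 Å too short, which counts as a hit. On the bond from C5 to the hydrogen: the forecast of 1.45 Å for C5-H7 came out 0.26 Å too long. On the position of the saddle point: the blind forecast that the transition state would be central does not hold: the saddle point is late. A second calculation, at the more reliable ωB97M-V/def2-TZVP//B3LYP-D3(BJ)/def2-SVP and with each molecule at its lowest located minimum, gives this step a forward barrier of 68.6 kcal/mol.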